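On the left of `C1CC[C:8]([N+:9](=[O:5])[O-:7])([CH:6]2CCC2)CC1>>[O:5]=[N:9][OH:7].C1CC[C:8](=[C:6]2CCC2)CC1`, a nitro group sits on C8 and a hydrogen, H6, on the neighbouring C6.

The step drawn here, read from left to right, is a five-centre loss of nitrous acid from a nitroalkane.

What is the molecule on the left? It is a cyclohexane and a cyclobutane joined by one single bond between a ring carbon of each. C8 belongs to the cyclohexane and C6 to the cyclobutane. C8 has bonds to N9, to C6 and to two carbons of its own ring. C6 has bonds to C8, to H6 and to two carbons of its own ring. In the nitro group, N9 has a formal plus charge and O7 a formal minus charge, and O5 is double-bonded to N9.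

What stands on the right? One molecule is the acid `[O:5]=[N:9][OH:7]`, in which O7 carries the former H6 and neither N9 nor O7 has a formal charge. The other is the hydrocarbon `C1CC[C:8](=[C:6]2CCC2)CC1`, in which C6 and C8 each have three neighbours, all of them carbon.

Which bonds are gone, and which are new? The H6-C6 bond and the C8-N9 bond break. H6 passes from C6 to O7, where the H6-O7 bond forms. C6-C8 rises to a double bond.

By reaction energy is meant the difference between the separate, relaxed molecules of the two sides; all energies are electronic energies in the gas phase; the two levels differ in how the energy is computed, not in the structures: the geometries are those of B3LYP-D3(BJ)/def2-SVP.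

The reaction energy of this step is 23.5 kcal/mol at M06-2X/def2-TZVP, 23.2 kcal/mol at ωB97M-V/def2-TZVP; the shift is -0.3 kcal/mol.

Among the 94 steps counted for this class, the median shift is -0.6 kcal/mol, with eight of ten between -0.9 kcal/mol and -0.1 kcal/mol; this step, one of those counted, lies inside that span.

Given a further step of the class, take 0.6 kcal/mol off the value at M06-2X/def2-TZVP, and the result estimates that step's reaction energy at ωB97M-V/def2-TZVP, give or take 0.5 kcal/mol, that span's farthest reach from its median; it is the shift's spread that the margin measures: how near either level comes to the true value is another matter; in this class the margin exceeds half of the median shift (0.5 kcal/mol against 0.6 kcal/mol): eight of ten counted steps shift the same way, by anything from -0.9 kcal/mol to -0.1 kcal/mol, so the rule gives the direction rather than the size.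

This step by the rule: 23.5 kcal/mol less 0.6 kcal/mol comes to 22.9 kcal/mol; the calculation at ωB97M-V/def2-TZVP has 23.2 kcal/mol, 0.3 kcal/mol away, inside the margin; without the median shift the gap is the same, 0.3 kcal/mol.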